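Two bonds have to be made in `[CH:6]#[N+:2][NH-:8].FC(F)(F)OC[C:4]#[CH:1]>>FC(F)(F)OC[c:4]1[nH:8][n:2][cH:6][cH:1]1`: C6-C1 and N8-C4. Nothing drawn breaks. I look at the ends of the two molecules. On the left, C6 is triply bonded to N2, and N2 carries N8. N2 holds the formal positive charge. N8 holds the formal negative charge and keeps its hydrogen. On the right, C4 is triply bonded to C1. C1 carries a hydrogen, and C4 carries a methylene group with the trifluoromethoxy group behind it. So C6 joins C1, and N8 joins C4. I walk round the product: C4, N8, N2, C6, C1, and back to C4. That is a five-membered ring, and the side chain stays on C4.

The step drawn here, read from left to right, is a 1,3-dipolar cycloaddition of a nitrile imine to an alkyne.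

At the saddle point the reacting atoms form a ring of five. I take that saddle point and the minima on both sides as optimised at B3LYP-D3(BJ)/def2-SVP. Every other level here is a single point on those geometries. I fix my terms now. The setting, unless another is named: electronic energy, B3LYP-D3(BJ)/def2-SVP, the gas phase, with a barrier measured from the separated molecules.

Two questions are open. What does going to another level do to the barrier? And how high is the barrier at each level?

I start with the shifts, and I take M06-2X/def2-TZVP as my first stop. In the calculation, in electronic energy in the gas phase, the change from B3LYP-D3(BJ)/def2-SVP to M06-2X/def2-TZVP//B3LYP-D3(BJ)/def2-SVP raises the barrier, counted from the separated molecules, by 4.3 kcal/mol. Then I turn to ωB97X-D/def2-SVP. Computed in the same way, in electronic energy in the gas phase, the change from B3LYP-D3(BJ)/def2-SVP to ωB97X-D/def2-SVP//B3LYP-D3(BJ)/def2-SVP raises the barrier, counted from the separated molecules, by 2.6 kcal/mol.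

Now the height itself. I keep the same order of levels, and the calculation says that on the geometries optimised at B3LYP-D3(BJ)/def2-SVP, the saddle point's and those of the minima on both sides, the barrier in electronic energy above the separated molecules in the gas phase comes to 3.0 kcal/mol at B3LYP-D3(BJ)/def2-SVP, 7.3 kcal/mol at M06-2X/def2-TZVP and 5.6 kcal/mol at ωB97X-D/def2-SVP.

One thing remains: the far end of the path, where the product stands against the two starting molecules. How much energy separates the two sides? I begin at the geometry's own level, with a reaction energy of -112.8 kcal/mol in electronic energy between the separate, relaxed molecules of the two sides at B3LYP-D3(BJ)/def2-SVP in the gas phase. Next comes a reaction energy of -110.0 kcal/mol in electronic energy between the separate, relaxed molecules of the two sides at M06-2X/def2-TZVP//B3LYP-D3(BJ)/def2-SVP in the gas phase. I write down the third entry as well, a reaction energy of -121.1 kcal/mol in electronic energy between the separate, relaxed molecules of the two sides at ωB97X-D/def2-SVP//B3LYP-D3(BJ)/def2-SVP in the gas phase.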